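`C[C:8]#[N+:4][O-:2].O=[N+]([O-])c1ccc([C:6](c2ccccc2)=[S:9])cc1`

Two bonds have to be made, C8-S9 and O2-C6, in the reaction `C[C:8]#[N+:4][O-:2].O=[N+]([O-])c1ccc([C:6](c2ccccc2)=[S:9])cc1>>C[C:8]1=[N:4][O:2][C@@:6](c2ccccc2)(c2ccc([N+](=O)[O-])cc2)[S:9]1`. On the thiocarbonyl side, S9-C6 drops to a single bond. On the other partner, C8-N4 is drawn triple on the left and double on the right. The drawn product carries a ring of five atoms, C8, N4, O2, C6 and S9, with the methyl group on C8 and the phenyl and nitrophenyl groups on C6. The step drawn here, read from left to right, is a 1,3-dipolar cycloaddition of a nitrile oxide to a thiocarbonyl group.

How high is the barrier of this step, and what does that height refer to? Which kind of energy is meant, and from which starting point is the count made? Does one saddle point carry one number or several?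

As a convention for what comes, energies are given in electronic energy at ωB97M-V/def2-TZVP//B3LYP-D3(BJ)/def2-SVP in the gas phase, unless something else is named, and a barrier is counted from the separated molecules. The calculation finds a barrier of 4.2 kcal/mol in electronic energy above the separated molecules at ωB97M-V/def2-TZVP//B3LYP-D3(BJ)/def2-SVP in the gas phase for this saddle point.

Zero-point energy is the vibrational energy that a molecule keeps even in its lowest vibrational state. With that term included, the same saddle point stands at a barrier of 4.5 kcal/mol in electronic energy with zero-point energy above the separated molecules at ωB97M-V/def2-TZVP//B3LYP-D3(BJ)/def2-SVP in the gas phase. Passing to enthalpy, the computed value is a barrier of 4.3 kcal/mol in enthalpy above the separated molecules at ωB97M-V/def2-TZVP//B3LYP-D3(BJ)/def2-SVP in the gas phase. The next kind is free energy, and here the saddle point carries a barrier of 15.9 kcal/mol in free energy (harmonic, 1 atm) above the separated molecules at ωB97M-V/def2-TZVP//B3LYP-D3(BJ)/def2-SVP in the gas phase. A separate treatment of the low modes comes to a barrier of 16.9 kcal/mol in free energy (low modes after Grimme, 1 atm) above the separated molecules at ωB97M-V/def2-TZVP//B3LYP-D3(BJ)/def2-SVP in the gas phase. The standard state is the remaining term. For the harmonic treatment, that change of state leaves a barrier of 14.0 kcal/mol in free energy (harmonic, 1 M) above the separated molecules at ωB97M-V/def2-TZVP//B3LYP-D3(BJ)/def2-SVP in the gas phase. For the low-mode treatment, the same change yields a barrier of 15.0 kcal/mol in free energy (low modes after Grimme, 1 M) above the separated molecules at ωB97M-V/def2-TZVP//B3LYP-D3(BJ)/def2-SVP in the gas phase.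

Every number so far starts from the separated molecules. The two partners also form a complex, and the count can start there. From that complex, the calculation arrives at a barrier of 11.8 kcal/mol in electronic energy above the complex of the two partners at ωB97M-V/def2-TZVP//B3LYP-D3(BJ)/def2-SVP in the gas phase. The free-energy count from the same complex stands at a barrier of 13.6 kcal/mol in free energy (harmonic, 1 atm) above the complex of the two partners at ωB97M-V/def2-TZVP//B3LYP-D3(BJ)/def2-SVP in the gas phase. How far apart do the two zeros lie? Counted from the complex of the two partners the barrier in electronic energy at B3LYP-D3(BJ)/def2-SVP in the gas phase is 10.1 kcal/mol higher than counted from the separated molecules. Keep basis-set superposition in mind: with a double-zeta basis, partners that sit close use each other's basis functions, so the complex and the saddle point both come out a few kcal/mol too low relative to the separated molecules.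

Where does the step lead? The step has a reaction energy of -35.6 kcal/mol in electronic energy between the minima at the two ends of the path at ωB97M-V/def2-TZVP//B3LYP-D3(BJ)/def2-SVP in the gas phase. The same path also shows a reaction energy of -24.4 kcal/mol in electronic energy between the minima at the two ends of the path at B3LYP-D3(BJ)/def2-SVP in the gas phase.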